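`C[C:6](=[CH2:4])/[C:2](N)=[NH+:5]\[CH2-:3]`

One new bond has to be made here: C3-C4 forms, and with it the open chain of `C[C:6](=[CH2:4])/[C:2](N)=[NH+:5]\[CH2-:3]` becomes the ring of `C[C:6]1=[C:2](N)[NH:5][CH2:3][CH2:4]1`. Nothing is broken outright. C3 is the methylene end that carries the formal negative charge, and it sits on N5, which carries the formal positive charge. C4 is the other methylene end, doubly bonded to C6, the carbon with the methyl group. C6 is joined to C2, the carbon with the amino group, and C2 is joined to N5. In the drawn structures C4-C6 and C2-N5 drop to single bonds and C2-C6 rises to a double bond, and both formal charges are gone in the product. At the saddle point the reacting atoms form a ring of five atoms: C3, C4, C6, C2 and N5.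

The saddle point and the minima on both sides of it were optimised at B3LYP-D3(BJ)/def2-SVP in the gas phase. Every other level is a single point on those geometries.

As somebody who wants to use such a number, I have plain questions. How high is the climb to the ring closure? How much does that number move when the level changes? What is the share of the dispersion term?

A convention comes before any number: barriers are counted from the minimum at the reactant end of the path; unless something else is named they are given in electronic energy, in the gas phase, at B3LYP-D3(BJ)/def2-SVP.

The dispersion term is the smallest change of level to ask about. The calculation gives this answer: at B3LYP-D3(BJ)/def2-SVP, in electronic energy, the D3(BJ) dispersion term moves the barrier, counted from the minimum at the reactant end of the path, by 0.3 kcal/mol, which counts as about the same.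

Next comes a change of both method and basis set. According to the calculation, set against B3LYP-D3(BJ)/def2-SVP, M06-2X/def2-TZVP//B3LYP-D3(BJ)/def2-SVP moves the barrier, counted from the minimum at the reactant end of the path, by 0.8 kcal/mol, which counts as about the same, both in electronic energy in the gas phase.

Then the remaining level. Here the calculation finds that, set against B3LYP-D3(BJ)/def2-SVP, ωB97M-V/def2-TZVP//B3LYP-D3(BJ)/def2-SVP lowers the barrier, counted from the minimum at the reactant end of the path, by 2.0 kcal/mol, both in electronic energy in the gas phase.

Now the barriers themselves, taken in the same order of levels. The calculation finds that, with the saddle point and the minima on both sides kept as optimised at B3LYP-D3(BJ)/def2-SVP, the barrier in electronic energy above the minimum at the reactant end of the path in the gas phase comes to 12.0 kcal/mol at B3LYP-D3(BJ)/def2-SVP, 12.3 kcal/mol at B3LYP/def2-SVP, 11.2 kcal/mol at M06-2X/def2-TZVP and 10.0 kcal/mol at ωB97M-V/def2-TZVP.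

What does the ring closure give back once C3 and C4 are joined? At the geometry's own level the calculation gives a reaction energy in electronic energy between the minima at the two ends of the path at B3LYP-D3(BJ)/def2-SVP in the gas phase that comes to -40.4 kcal/mol. With the dispersion term left out it gives a reaction energy in electronic energy between the minima at the two ends of the path at B3LYP/def2-SVP//B3LYP-D3(BJ)/def2-SVP in the gas phase that comes to -40.7 kcal/mol. The next level in the row gives a reaction energy in electronic energy between the minima at the two ends of the path at M06-2X/def2-TZVP//B3LYP-D3(BJ)/def2-SVP in the gas phase that comes to -45.6 kcal/mol. The remaining level gives a reaction energy in electronic energy between the minima at the two ends of the path at ωB97M-V/def2-TZVP//B3LYP-D3(BJ)/def2-SVP in the gas phase that comes to -48.8 kcal/mol.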